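How much does the barrier of this step depend on the level of theory I choose?

Two bonds have to be made in `C[C:8](C)=[S+:5][O-:3].C[C:4]#[C:2]c1ccc(C#N)cc1>>C[C:8]1(C)[S:5][O:3][C:4](C)=[C:2]1c1ccc(C#N)cc1`: C8-C2 and O3-C4. C8-S5 drops to a single bond, C2-C4 drops to a double bond, and no bond breaks outright. The sulfur atom S5 stays attached to both C8 and O3. Read the product from its labels: C8, S5, O3, C4 and C2 make up a ring of five atoms, with two methyl groups on C8, one methyl group on C4 and the aryl ring with its cyano group on C2. The step drawn here, read from left to right, is a 1,3-dipolar cycloaddition of a sulfine (a thiocarbonyl oxide) to an alkyne.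

At the saddle point of this step the reacting atoms form a ring of five atoms. That saddle point and the minima on both sides were optimised at B3LYP-D3(BJ)/def2-SVP, and every other level you meet below is a single point on those geometries. To keep the numbers apart, energies are given in electronic energy at B3LYP-D3(BJ)/def2-SVP in the gas phase, unless something else is named, and a barrier is counted from the complex of the two partners. What does each of the other levels do to the barrier, and by how much? How high is the barrier at each of them? And what becomes of the energy between the two ends of the path?

Let us walk through the shifts ahead of the barriers themselves. Keep the basis set and leave out the dispersion term: going from B3LYP-D3(BJ)/def2-SVP to B3LYP/def2-SVP//B3LYP-D3(BJ)/def2-SVP, in electronic energy in the gas phase, raises the barrier, counted from the complex of the two partners, by 1.8 kcal/mol. Keep the dispersion term and change the basis set: going from B3LYP-D3(BJ)/def2-SVP to B3LYP-D3(BJ)/6-31G(d)//B3LYP-D3(BJ)/def2-SVP, in electronic energy in the gas phase, moves the barrier, counted from the complex of the two partners, by 0.6 kcal/mol, which counts as about the same. Change both at once: going from B3LYP-D3(BJ)/def2-SVP to B3LYP/6-31G(d)//B3LYP-D3(BJ)/def2-SVP, in electronic energy in the gas phase, raises the barrier, counted from the complex of the two partners, by 1.2 kcal/mol. Two levels with other functionals remain, each on the basis set of the geometry's own level. Take the first of them: going from B3LYP-D3(BJ)/def2-SVP to PBE0-D3(BJ)/def2-SVP//B3LYP-D3(BJ)/def2-SVP, in electronic energy in the gas phase, lowers the barrier, counted from the complex of the two partners, by 1.3 kcal/mol. Take the second: going from B3LYP-D3(BJ)/def2-SVP to ωB97X-D/def2-SVP//B3LYP-D3(BJ)/def2-SVP, in electronic energy in the gas phase, raises the barrier, counted from the complex of the two partners, by 4.1 kcal/mol.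

Now the barriers themselves, in that same order, beginning with the geometry's own level. For this step the calculation finds a barrier of 22.9 kcal/mol in electronic energy above the complex of the two partners at B3LYP-D3(BJ)/def2-SVP in the gas phase. Next in line stands a barrier of 24.7 kcal/mol in electronic energy above the complex of the two partners at B3LYP/def2-SVP//B3LYP-D3(BJ)/def2-SVP in the gas phase, and then comes a barrier of 22.3 kcal/mol in electronic energy above the complex of the two partners at B3LYP-D3(BJ)/6-31G(d)//B3LYP-D3(BJ)/def2-SVP in the gas phase. The step then shows a barrier of 24.1 kcal/mol in electronic energy above the complex of the two partners at B3LYP/6-31G(d)//B3LYP-D3(BJ)/def2-SVP in the gas phase. The remaining two are a barrier of 21.6 kcal/mol in electronic energy above the complex of the two partners at PBE0-D3(BJ)/def2-SVP//B3LYP-D3(BJ)/def2-SVP in the gas phase and a barrier of 27.0 kcal/mol in electronic energy above the complex of the two partners at ωB97X-D/def2-SVP//B3LYP-D3(BJ)/def2-SVP in the gas phase.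

Now the last question, the energy between the ends of the path, where the complex of the two partners has become the ring product `CC1=C(c2ccc(C#N)cc2)C(C)(C)SO1`. Taken in the same order, the step has a reaction energy in electronic energy between the minima at the two ends of the path at B3LYP-D3(BJ)/def2-SVP in the gas phase that comes to -44.4 kcal/mol. Next stand a reaction energy in electronic energy between the minima at the two ends of the path at B3LYP/def2-SVP//B3LYP-D3(BJ)/def2-SVP in the gas phase that comes to -42.8 kcal/mol and a reaction energy in electronic energy between the minima at the two ends of the path at B3LYP-D3(BJ)/6-31G(d)//B3LYP-D3(BJ)/def2-SVP in the gas phase that comes to -44.2 kcal/mol. The list goes on to a reaction energy in electronic energy between the minima at the two ends of the path at B3LYP/6-31G(d)//B3LYP-D3(BJ)/def2-SVP in the gas phase that comes to -42.6 kcal/mol. It closes with a reaction energy in electronic energy between the minima at the two ends of the path at PBE0-D3(BJ)/def2-SVP//B3LYP-D3(BJ)/def2-SVP in the gas phase that comes to -52.0 kcal/mol and a reaction energy in electronic energy between the minima at the two ends of the path at ωB97X-D/def2-SVP//B3LYP-D3(BJ)/def2-SVP in the gas phase that comes to -51.1 kcal/mol. Outside that comparison, ωB97M-V/def2-TZVP, which benchmarks usually find more accurate, gives this step a barrier of 30.5 kcal/mol and a reaction energy of -38.5 kcal/mol on the same geometries.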